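`O[C:6](O)=[CH2:9].C[C:8](N)=[O:2]`

Which bonds among C6, C9, C8 and O2 have to be made and broken in `O[C:6](O)=[CH2:9].C[C:8](N)=[O:2]>>C[C@:8]1(N)[O:2][CH2:9][C:6]1(O)O`?

The steps of one class all share one pattern of changing bonds between the same elements; in this step a carbon-carbon bond forms, a carbon-oxygen bond forms, a carbon-carbon double bond becomes a single bond and a carbon-oxygen double bond becomes a single bond; the members are steps that start from two molecules, taken from a public data set and computed anew. In the steps of one class the same bonds change and the same ones share an atom; the members have at most 10 non-hydrogen atoms.

What are the two molecules? The first is a two-carbon alkene whose double bond joins C6 to C9. C6 carries two hydroxyl groups, and C9 is a bare methylene end. The second is acetamide, in which C8 carries a methyl group and an amino group and is double-bonded to O2.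

Which atom meets which? The amide carbon C8 meets the hydroxyl-bearing C6, and C8-C6 forms. The amide oxygen O2 meets the methylene carbon C9, and O2-C9 forms. In the same step C6-C9 drops to a single bond and C8-O2 drops to a single bond. At the saddle point C6, C9, O2 and C8 form a ring of four atoms.

What is new in the product, `C[C@:8]1(N)[O:2][CH2:9][C:6]1(O)O`? It holds a ring of one oxygen and three carbons, closed by the two new bonds. C6 bears its two hydroxyl groups on that ring, and C9 is a methylene group bonded to O2. C8 bears the methyl group, the amino group, O2 and C6, and is a stereocentre as drawn.

Both barriers count from the separated molecules, at B3LYP-D3(BJ)/def2-SVP in the gas phase, with geometries and harmonic frequencies of that level; in this class two molecules meet at the saddle point. Zero-point energy is what a molecule's vibrations keep at absolute zero; a barrier takes in its change from starting point to saddle point. For this step the calculation gives 68.7 kcal/mol in electronic energy and 69.5 kcal/mol with zero-point energy: its correction is +0.8 kcal/mol. Among 181 steps of this class the correction runs from +0.1 kcal/mol to +2.0 kcal/mol in four cases of five, with +1.0 kcal/mol as its median; the step told here lies inside that range. Adding 1.0 kcal/mol to the electronic barrier of each of these steps gave the one with zero-point energy to within 1.0 kcal/mol in at least four cases in five: the margin to keep. Applied here the rule yields 69.7 kcal/mol, the calculation 69.5 kcal/mol; that leaves 0.2 kcal/mol, which is inside the margin.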